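The structures as drawn are `c1(N(C[CH:7]=[CH2:9])C(=O)N2CCCc3ccc(C=O)nc23)[c:2]c(CCc2cc(OC)cc(c2)OC)[nH]n1>>n1c2c(CCCN2C(=O)N2c3[c:2](c([nH]n3)CCc3cc(cc(c3)OC)OC)[CH2:9][CH:7]C2)ccc1C=O`. C2 is a ring carbon of the pyrazole and bears no hydrogen; it carries the unpaired electron in the reactant. One ring neighbour of C2 bears a two-carbon chain to a dimethoxyphenyl ring. The other bears a nitrogen, and that nitrogen carries a urea carbonyl and the allyl group. C7 is the inner alkene carbon of the allyl group, and C9 is its terminal methylene. The new bond C9-C2 forms, while C9-C7 drops to a single bond. In the product, C7 carries the unpaired electron.

The drawing shows a six-membered ring closure by an aryl radical on an allyl group.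

The forecaster reasoned that a radical at C2 would be very reactive and that the transition state should be early. It reasoned that the forming bond should therefore be long, shortened slightly by the geometric demands of the six-membered ring. The forecaster expected the bending of the tether to add to the barrier, and it thought that freezing the rotors of the allyl arm would cost entropy.

The origin of both geometries and energies is OrbMol v2, a neural network potential. In what follows, values are gas-phase free energy (298 K, 1 atm, low modes treated after Grimme), counted from the minimum on the reactant side.

For the forming bond, the computation shows a C9-C2 length of 2.36 Å in the transition structure, set against a C9-C2 distance of 1.50 Å at the product end. On this distance, the blind forecast of 2.32 Å for C9-C2 in the transition structure is 0.04 Å shorter than the calculated value. The alkene bond shows C9-C7 measuring 1.32 Å at the reactant end of the path, a C9-C7 distance of 1.34 Å at the transition state and a C9-C7 distance of 1.49 Å at the product end of the path.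

How high is the step? The calculation places it at a barrier of 9.0 kcal/mol. The blind guess of 10.0 kcal/mol for the barrier lies 1.0 kcal/mol over the calculated value. As for where the product stands, the step has a -39.9 kcal/mol reaction energy between the two end minima. The barrier is that of one initial conformer. The potential approximates ωB97M-V in def2-TZVPD.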